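`COC(=O)[N-:2]/[N+:3](C)=[N:6]/C.COC(=O)[CH:5]=[CH2:7]>>COC(=O)[N:2]1[N:3](C)[N:6](C)[C@H:5](C(=O)OC)[CH2:7]1`

`COC(=O)[N-:2]/[N+:3](C)=[N:6]/C.C[CH:5]=[CH2:7]>>COC(=O)[N:2]1[N:3](C)[N:6](C)[C@@H:5](C)[CH2:7]1`

The two reactions shown share their class: either one, taken from left to right as drawn, is a 1,3-dipolar cycloaddition of an azimine to an alkene.

One group separates the two reactions: C5 bears a methoxycarbonyl group in the methoxycarbonyl member and a methyl group in the methyl member. On the left-hand side of each reaction stand two separate molecules. One, the same in both members, is the azimine, an open chain of the three nitrogen atoms N2, N3 and N6. In it, N2 bears a formal negative charge and a methoxycarbonyl group of its own, N3 bears a formal positive charge and a methyl group, and N6 bears a methyl group; N3 and N6 are joined by a double bond. The other molecule is an alkene with the double bond C5-C7, in which C7 is a methylene end and C5 bears the group that varies. On the right-hand side of each reaction stands one neutral molecule, a saturated ring of five atoms that runs N2, N3, N6, C5, C7 and closes back to N2. Two bonds form: N6-C5 and N2-C7. N6-N3 drops to a single bond, and C5-C7 drops to a single bond. No bond of the left-hand side is gone entirely, and both formal charges are gone. The changed group sits directly on C5, an atom whose bonds change: on the left-hand side at one carbon of the double bond, on the right-hand side at the ring carbon bonded to N6 and C7.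

What is compared throughout is the reaction energy at B3LYP-D3(BJ)/def2-SVP in the gas phase; both reaction energies are defined alike: the difference between the separate, relaxed molecules of the two sides, with the left-hand side subtracted; reactants and products keep the structures optimised at B3LYP-D3(BJ)/def2-SVP, where their harmonic frequencies are computed as well; lower means further towards the negative; at 1.0 kcal/mol or less apart, two reaction energies are too close to call; the conditions behind a free energy are an ideal gas at 1 atm for each molecule, and 298.15 K; both reactions join two molecules into one; the entropy lost with the free motion of two molecules enters only the free energy, with a plus sign. The reaction energies in electronic energy are -40.7 kcal/mol (the methoxycarbonyl member) and -47.3 kcal/mol (the methyl member); the difference comes to 6.6 kcal/mol, and the lower value belongs to the methyl member. In free energy the reaction energy of the methoxycarbonyl member is -22.9 kcal/mol and that of the methyl member -29.5 kcal/mol; the difference comes to 6.6 kcal/mol, and the lower value belongs to the methyl member. Subtracting the methoxycarbonyl member's reaction energy from the methyl member's gives the energy of a formal exchange: the methyl member's reaction forwards, the methoxycarbonyl member's backwards. On going from electronic energy to free energy the reaction energy of the methoxycarbonyl member shifts by +17.8 kcal/mol, the one of the methyl member by +17.8 kcal/mol; the difference is -6.6 kcal/mol both times: unchanged to the tenth. Within the class (289 counted pairs from 214 reactions), the median shift of a reaction energy is 19.2 kcal/mol in size, the median change of a difference 0.6 kcal/mol; eight in ten differences change by 1.0 kcal/mol or less; 224 pairs can be ranked in electronic energy, and in free energy the ranking is unchanged in 208, reversed in none and lost, as too close, in 16; this pair was itself counted. Looking ahead to the next pair of this class, estimate the difference in free energy by the one in electronic energy; eight times out of ten the two lie within 1.0 kcal/mol; the lower member stays the lower in 208 of 224 pairs that can be ranked; one reaction energy alone shifts by 19.2 kcal/mol in the median, at least double the 0.6 kcal/mol of a difference; whether the harmonic treatment is right in itself, these counts do not say. The rule holds exactly here: the difference is the same to the tenth at both settings; the methyl member stays the lower member, in electronic energy and in free energy.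

How often such an estimate holds was counted on some computed cases of the class; for further cases it may hold less often.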